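`CCOC(=O)[C:3]1=[CH:2][O:8][C:6]1(C)C`

This case opens with a ring whose substituents can be read directly from the drawing. The reactant holds a four-membered ring with one oxygen in it. C3 carries the ethyl ester group and stands in a double bond to C2, the ring carbon that carries one hydrogen. C6 carries two methyl groups and has no hydrogen. O8 is the ring oxygen and links C2 to C6, so the ester group sits next to both C2 and C6, and the methyl groups sit next to the ring oxygen. The reaction as drawn is `CCOC(=O)[C:3]1=[CH:2][O:8][C:6]1(C)C>>CCOC(=O)[C:3]([CH:2]=[O:8])=[C:6](C)C`. As drawn, from left to right, this step is a four-electron ring opening of a 2H-oxete.

Set the two sides against each other. O8-C6 breaks, so the ring opens and the drawn product holds no ring at all. C2-C3 drops to a single bond. O8-C2 rises to a double bond, which makes C2 a carbonyl carbon that still carries its hydrogen. C3-C6 rises to a double bond. The two methyl groups stay on C6, the ester group stays on C3, and no bond of the ester group is drawn as changing. The drawing leaves the path between the two ends open.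

For the energies to come, the level is B3LYP-D3(BJ)/def2-SVP in the gas phase and the energies are given in electronic energy, unless something else is named; a barrier is counted from the minimum at the reactant end of the path. For the bonds, charges are IAO charges and bond orders are Wiberg bond orders in the IAO basis.

The bond to watch is O8-C6, between the ring oxygen and the carbon with the two methyl groups. Take O8-C6 on the way up: 22% into the stretch of the path in which the bonds change, the electronic energy at B3LYP-D3(BJ)/def2-SVP in the gas phase stands at 12.7 kcal/mol above the minimum at the reactant end of the path; O8-C6 is 1.77 Å long (bond order 0.70). Where is O8-C6 half changed? O8-C6 is half changed at 54% of the stretch of the path in which the bonds change. And where does the transition state lie? The transition state lies at 63% of that stretch. How long is O8-C6 there, and how high does the energy stand? 63% into the stretch of the path in which the bonds change, the electronic energy at B3LYP-D3(BJ)/def2-SVP in the gas phase stands at 20.0 kcal/mol above the minimum at the reactant end of the path; O8-C6 is 2.12 Å long (bond order 0.37). How far has the bond change come by then? Judged by how far the bond change has come at the transition state, 61% (under 40% early, over 60% late), the transition state is late; the per cent of the stretch says where it lies on the way, which is another measure. Along the path the bonds change in one stage.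

How high is the barrier? The climb comes out in the calculation as a 20.0 kcal/mol barrier in electronic energy above the minimum at the reactant end of the path at B3LYP-D3(BJ)/def2-SVP in the gas phase. Beside it stands a 23.7 kcal/mol barrier in electronic energy above the minimum at the reactant end of the path at ωB97M-V/def2-TZVP//B3LYP-D3(BJ)/def2-SVP in the gas phase.

Then O8-C6 once more: 96% into the stretch of the path in which the bonds change, the electronic energy at B3LYP-D3(BJ)/def2-SVP in the gas phase stands at 14.8 kcal/mol above the minimum at the reactant end of the path; O8-C6 is 2.38 Å long (bond order 0.12). At 96% of that stretch the path is not yet at its end: the energy there lies 33.5 kcal/mol above the minimum at the product end of the path. The calculation finds a reaction energy in electronic energy between the minima at the two ends of the path at B3LYP-D3(BJ)/def2-SVP in the gas phase that comes to -18.7 kcal/mol.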